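A: The forecaster could see the structures, the bonds that change, the level and the medium. It could see no number from the calculation, no energy and no length. The step it faced is `C[C@H]([C:9]([O-:7])=O)Oc1cc(Sc2nc3cc(ccc3cc2)Cl)ccc1.[CH3:2][Cl:3]>>c1cc(Sc2ccc3ccc(cc3n2)Cl)cc(O[C@@H]([C:9](=O)[O:7][CH3:2])C)c1.[Cl-:3]`.

B: What can be read off that drawing alone?

A: As drawn, the step is a halide displacement at carbon by a carboxylate.

A: O7 of the substrate bonds to C2 of the chloromethane, C2-Cl3 breaks, and chloride leaves. In the product, O7 carries the methyl group of an ester.

B: How would anyone get from there to a barrier?

A: The forecaster reasoned that a charge shared over two oxygens would make O7 a much weaker nucleophile than an alkoxide. It thought the aryloxy group on the neighbouring carbon would weaken it slightly further. The forecaster judged that the large aromatic system should support the charge and, mistakenly, that this would offset part of that effect, though stabilising the carboxylate's charge would weaken the nucleophile further.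

B: Was the gas phase part of its argument?

A: Yes. The forecaster expected the ion and the chloromethane to bind each other well below the separated species. It reasoned that the electronic energy of the saddle point should lie above the separated molecules. Merging two species into one should then add a heavy entropy cost to the free energy. The forecaster concluded its free energy barrier from those two terms.

B: And the geometry it pictured?

A: The forecaster pictured O7 attacking C2 from behind the carbon-chlorine bond, with O7, C2 and Cl3 in line. It expected a transition state somewhat early to central. The forecaster reasoned that C2-Cl3 should be stretched there. O7-C2 should stay long beside the bond of the finished ester.

B: Then to the calculation. What is it, exactly?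

A: Behind the coordinates and energies stands OrbMol v2 (a neural network potential). Throughout, barriers start from the separate molecules, as gas-phase free energy (Grimme's treatment of low modes, at 298 K and 1 atm), unless said otherwise.

B: How high is the saddle point?

A: The calculation shows a barrier of 16.8 kcal/mol. The blind guess of 15.0 kcal/mol for the barrier lay 1.8 kcal/mol too low. A single starting conformer lies behind the barrier.

B: What does the structure at that point look like?

A: The computed geometry has an angle O7-C2-Cl3 of 179° in the transition structure.

B: How far have the bonds changed there?

A: Here, GFN2-xTB supplied the Wiberg bond orders and the charges. The saddle point carries a bond order of 0.34 for O7-C2 in the transition structure and a bond order of 0.53 for C2-Cl3. Inside the carboxylate group, the computed structure has a bond order of 1.39 for C9-O7.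

B: Where does the charge stand?

A: The substrate has given up charge at the transition state, and the chloromethane has taken up charge at the saddle point.

B: Now the distances, with the carbon-chlorine bond.

A: For that bond, the computed geometries have C2-Cl3 of length 1.81 Å in the path's first minimum and C2-Cl3 at 2.25 Å at the saddle point. The guess of 2.12 Å for C2-Cl3 was 0.13 Å too short.

B: And the carbon-oxygen bond to the methyl group?

A: Its two computed values are O7-C2 at 1.45 Å at the path's product end and O7-C2 at 2.01 Å at the saddle point. The guess of 1.98 Å for O7-C2 ended up 0.03 Å too short. The potential approximates ωB97M-V with def2-TZVPD.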